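`[c:8]1([c:6]2c(cccc2)cc[cH:5]1)-[c:2]1[c:7](C(c2ccc(cc2)Oc2ccccc2)=[O:1])cn(Cc2c[nH]cn2)[cH:4]1` (case A) starts from a phenoxy group on a benzene ring, passes through a ketone carbon to C7 of a pyrrole whose nitrogen carries an imidazolylmethyl arm, and reaches the naphthalene at C2-C8. `Clc1c[c:9]([c:10](-[n:12]2[c:11]([CH3:16])nc3[c:14]2cnnc3)[cH:13]c1)C(c1c(cccc1)Cl)=O` (case B) starts from a chlorophenyl ketone, whose carbonyl carbon stands on C9 of a central benzene ring, and reaches an imidazole fused to a pyridazine ring at N12-C10. On the ketone side, the chlorine of the outer ring sits next to the carbon bearing the carbonyl group, and a second chlorine lies opposite C10 on the central ring. The step, each time, is a turn about the bond linking two aromatic rings, by way of the flat form. In each drawing a ketone carbon stands beside the axis and a fused ring system supplies one partner; the axis of case A links carbon to carbon, that of case B nitrogen to carbon. OrbMol v2 (a neural network potential) supplied both geometries and energies. The pyrrole and the naphthalene are the rings in motion in case A, while the ketone, the phenoxy end and the imidazolylmethyl arm ride along. Next to the axis of case A, C4 bears a hydrogen, C7 bears an acyl carbon, C5 bears a hydrogen and C6 belongs to a fused ring. At the saddle point C7 of case A faces C5 and C4 faces C6. The potential stands in for ωB97M-V with def2-TZVPD. At the transition state the angle between the two ring planes of case A comes to 6°; it is about 60° at the start and about 55° at the end. Where C7 of case A passes C5, O1···H5 closes to 2.00 Å at the saddle point. Values are gas-phase electronic energy, counted from the first minimum. The calculation gives a 9.8 kcal/mol barrier for case A. One starting conformer of each molecule was followed. The end of case A lies at 0.3 kcal/mol against the start, which counts as level. One transition state was computed for each molecule, and others may exist. The central benzene ring and the fused imidazole system are the rings in motion in case B, and the chlorophenyl ketone rides along. Around N12-C10 of case B, C9 bears an acyl carbon, C13 bears a hydrogen, C11 bears a methyl group and C14 belongs to a fused ring. At the transition state C11 of case B faces C13 and C14 faces C9. At the transition state the twist about N12-C10 of case B comes to 12°; it is about 85° at the start and about 70° at the end. At the transition state, where C11 of case B meets C13, H16···H13 is down to 1.91 Å. The energy profile of this passage yields a 23.3 kcal/mol barrier for case B. From case A to case B the barrier goes up by 13.5 kcal/mol. End minus start of case B is 0.9 kcal/mol, too little to call one the lower. The molecules differ in more than the groups next to the axis.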